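`c1cncc([C:6]([CH:7]=[C:5]=[O:4])=[O:1])c1.CS(=O)(=O)/[N:2]=[CH:9]/C`

New bonds O1-C9 and C5-N2, and whatever has to give way for them, all read off this drawing: `c1cncc([C:6]([CH:7]=[C:5]=[O:4])=[O:1])c1.CS(=O)(=O)/[N:2]=[CH:9]/C>>CS(=O)(=O)[N:2]1[C:5](=[O:4])[CH:7]=[C:6](c2cccnc2)[O:1][C@H:9]1C`. The step drawn here, read from left to right, is a [4+2] cycloaddition of an alpha-oxoketene with an imine to a 2,3-dihydro-1,3-oxazin-4-one. The left partner is the alpha-oxoketene: O4 is double-bonded to C5, C5 is double-bonded to C7, C7 bears one hydrogen and is joined to C6, and C6 is the carbonyl carbon holding O1. C6 also carries a pyridine ring, attached through a ring carbon with one ring carbon between it and the ring nitrogen. The right partner is an imine: N2 is double-bonded to C9, C9 bears one hydrogen and a methyl group, and N2 bears a methylsulfonyl group. The product is a single molecule with a new six-membered ring. Its ring atoms run N2, C5, C7, C6, O1, C9 and back to N2. O1, the carbonyl oxygen of the left partner, is bonded to C9 on the product side, and C5, the central carbon of the ketene, is bonded to N2. No bond is gone outright; the remaining changes are changes of bond order. C9-N2 drops to a single bond. O1-C6 drops to a single bond. C7-C5 drops to a single bond. C6-C7 rises to a double bond. In the product, C5 is a carbonyl carbon bearing O4, set between N2 and C7. C9 is a stereocentre, bonded to O1, N2, a methyl group and a hydrogen, and it is drawn with one defined configuration. The comparison is of electronic energies in the gas phase; only the level of the energy changes: the geometries are those of B3LYP-D3(BJ)/def2-SVP; by reaction energy is meant the difference between the separate, relaxed molecules of the two sides. This step's reaction energy reads -39.4 kcal/mol at B3LYP-D3(BJ)/def2-SVP and -33.1 kcal/mol at ωB97M-V/def2-TZVP: the reaction energy shifts by +6.3 kcal/mol. For this class (40 counted steps), the same change of level shifts the reaction energy by +5.5 kcal/mol in the median, by +2.3 kcal/mol to +6.3 kcal/mol in eight of ten; this step is among those counted and lies at the upper end of that span. On a further step of the class, add 5.5 kcal/mol to its reaction energy at B3LYP-D3(BJ)/def2-SVP to estimate the one at ωB97M-V/def2-TZVP, allowing 3.2 kcal/mol (how far the span above reaches from its median); the margin tells how well the one level can stand in for the other in this class, not how accurate either is. On this step: -39.4 kcal/mol plus 5.5 kcal/mol gives -33.9 kcal/mol, against -33.1 kcal/mol at ωB97M-V/def2-TZVP, a gap of 0.8 kcal/mol, inside the margin.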